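`C[C:6]1(C)[CH:7]=[C:9](c2ccoc2)[CH:3]=[CH:2][S:5]1`

The reactant carries two methyl groups on C6, the saturated ring carbon bonded to S5, and a furyl group on C9. C2, at the other side of S5, bears only hydrogen. The step as drawn is `C[C:6]1(C)[CH:7]=[C:9](c2ccoc2)[CH:3]=[CH:2][S:5]1>>C[C:6](C)=[CH:7]/[C:9](c1ccoc1)=[CH:3]\[CH:2]=[S:5]`. As drawn, from left to right, this step is a six-electron ring opening of a 2H-thiopyran, in which the bond from sulfur to the saturated ring carbon breaks, to an open-chain thiocarbonyl compound with a cis middle double bond. S5-C6 breaks. S5-C2 rises to a double bond, C6-C7 rises to a double bond, and C9-C3 rises to a double bond. C7-C9 drops to a single bond, and C3-C2 drops to a single bond.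

The forecaster reasoned that the barrier would come from partial breaking of the carbon-sulfur bond and loss of ring conjugation. The two methyl groups on C6 would stabilise the positive character developing there and should lower the barrier somewhat. The furyl group should change little, since it would extend conjugation in both the closed and the open form. The forecaster judged the thiocarbonyl group to be decisive. A carbon-sulfur pi bond should be weak compared with a carbon-carbon pi bond. The forecaster concluded that the open form would lie above the closed ring.

How high is the saddle point of this opening? The level is ωB97M-V/def2-TZVP//B3LYP-D3(BJ)/def2-SVP in the gas phase, the energies are given in electronic energy and a barrier is counted from the reactant at its lowest located minimum, unless something else is named. The opening meets a barrier that comes to 29.6 kcal/mol in electronic energy above the reactant at its lowest located minimum at ωB97M-V/def2-TZVP//B3LYP-D3(BJ)/def2-SVP in the gas phase. The blind forecast of 29.0 kcal/mol for the barrier in electronic energy above the reactant at its lowest located minimum at ωB97M-V/def2-TZVP//B3LYP-D3(BJ)/def2-SVP in the gas phase turned out 0.6 kcal/mol too low, which counts as a hit.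

That figure is a bare electronic energy, and one saddle point can be quoted in several kinds of energy. The first move away from it brings a barrier that comes to 28.3 kcal/mol in electronic energy with zero-point energy above the reactant at its lowest located minimum at ωB97M-V/def2-TZVP//B3LYP-D3(BJ)/def2-SVP in the gas phase. The next brings a barrier that comes to 28.3 kcal/mol in enthalpy above the reactant at its lowest located minimum at ωB97M-V/def2-TZVP//B3LYP-D3(BJ)/def2-SVP in the gas phase. Going on to free energy, the saddle point carries a barrier that comes to 28.1 kcal/mol in free energy (harmonic, 1 atm) above the reactant at its lowest located minimum at ωB97M-V/def2-TZVP//B3LYP-D3(BJ)/def2-SVP in the gas phase. A separate treatment of the low modes leaves a barrier that comes to 28.1 kcal/mol in free energy (low modes after Grimme, 1 atm) above the reactant at its lowest located minimum at ωB97M-V/def2-TZVP//B3LYP-D3(BJ)/def2-SVP in the gas phase. The standard state of a free energy fixes the reference pressure or concentration of each species, a gas being referred to a pressure and a dissolved species to a molar concentration. With the molar state, the harmonic treatment yields a barrier that comes to 28.1 kcal/mol in free energy (harmonic, 1 M) above the reactant at its lowest located minimum at ωB97M-V/def2-TZVP//B3LYP-D3(BJ)/def2-SVP in the gas phase. The low-mode treatment then yields a barrier that comes to 28.1 kcal/mol in free energy (low modes after Grimme, 1 M) above the reactant at its lowest located minimum at ωB97M-V/def2-TZVP//B3LYP-D3(BJ)/def2-SVP in the gas phase.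

A barrier also needs a starting point. The path offers one of its own, and there the opening has a barrier that comes to 29.6 kcal/mol in electronic energy above the minimum at the reactant end of the path at ωB97M-V/def2-TZVP//B3LYP-D3(BJ)/def2-SVP in the gas phase.

What remains is where the step leads. The opening has a reaction energy that comes to 16.3 kcal/mol in electronic energy between the reactant and the product, each at its lowest located minimum at ωB97M-V/def2-TZVP//B3LYP-D3(BJ)/def2-SVP in the gas phase. The blind forecast of 10.0 kcal/mol for the reaction energy in electronic energy between the reactant and the product, each at its lowest located minimum at ωB97M-V/def2-TZVP//B3LYP-D3(BJ)/def2-SVP in the gas phase turned out 6.3 kcal/mol too low. The path spans a reaction energy that comes to 22.6 kcal/mol in electronic energy between the minima at the two ends of the path at ωB97M-V/def2-TZVP//B3LYP-D3(BJ)/def2-SVP in the gas phase. Its two ends show a reaction energy that comes to 16.4 kcal/mol in electronic energy between the minima at the two ends of the path at B3LYP-D3(BJ)/def2-SVP in the gas phase.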